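`CCC[C:7]1=[C:1](OC)[CH2:8][N:2]=[N:5][CH2:9]1`

C8-N2 and C9-N5 are the bonds that have to break in `CCC[C:7]1=[C:1](OC)[CH2:8][N:2]=[N:5][CH2:9]1>>CCC[C:7]([C:1](OC)=[CH2:8])=[CH2:9].[N:2]#[N:5]`. The step drawn here, read from left to right, is a retro-Diels-Alder loss of dinitrogen from a 3,6-dihydropyridazine to a diene.

The reactant is one six-membered ring of four carbons and two nitrogens. Its double bonds are C1-C7 and N5-N2. C8 links C1 to N2, C9 links C7 to N5, and each of these two methylene carbons carries two hydrogens. C1 bears a methoxy group through oxygen, and C7 bears a propyl chain. N2 and N5 bear no substituent.

The product side holds two separate molecules. One is the open-chain diene, whose four-carbon backbone runs C8, C1, C7, C9, with a methylene end at C8 and another at C9. The other is dinitrogen, built from N2 and N5 alone.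

The bonds that have to be made join atoms already bonded in the reactant. C8-C1 rises to a double bond. C7-C9 rises to a double bond. N5-N2 rises to a triple bond. C1-C7 drops to a single bond, and it links the two double bonds of the diene.

Reaction energies are differences between the separate, relaxed molecules of the two sides; all energies are electronic energies in the gas phase; only the level of the energy changes: the geometries are those of B3LYP-D3(BJ)/def2-SVP. This step's reaction energy reads -33.9 kcal/mol at B3LYP-D3(BJ)/def2-SVP and -39.6 kcal/mol at ωB97M-V/def2-TZVP; that is a shift of -5.7 kcal/mol. In this class, with 345 steps counted, shifts run from -6.5 kcal/mol to -3.4 kcal/mol in eight cases of ten, with a median of -5.0 kcal/mol; among those counted, this step lies inside that span. With a further step of this class in hand, take 5.0 kcal/mol off its reaction energy at B3LYP-D3(BJ)/def2-SVP to estimate the one at ωB97M-V/def2-TZVP, give or take 1.6 kcal/mol, that span's farthest reach from its median; it is the shift's spread that the margin measures: how near either level comes to the true value is another matter. For this step the rule yields -33.9 kcal/mol less 5.0 kcal/mol, that is -38.9 kcal/mol; the value computed at ωB97M-V/def2-TZVP is -39.6 kcal/mol; 0.7 kcal/mol apart, inside the margin.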